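`C[C:3]1=[C:8](C=O)[C:6](=[O:2])[C:4](=[O:1])[O:5]1`

What changes in the loss of carbon monoxide from this ring when the group on C8 is formyl in one molecule and trifluoromethyl in the other?

Start with the drawings, `C[C:3]1=[C:8](C=O)[C:6](=[O:2])[C:4](=[O:1])[O:5]1` for the formyl member and `C[C:3]1=[C:8](C(F)(F)F)[C:6](=[O:2])[C:4](=[O:1])[O:5]1` for the trifluoromethyl member. In both, C3 carries a methyl group and a double bond to C8. C8 carries the group that varies and is bonded to C6, the carbonyl carbon of O2. C6 is bonded to C4, the carbonyl carbon of O1, and C4 is bonded to the ring oxygen O5, which is bonded to C3. In the step, O5-C4 and C4-C6 break, and C4 leaves with O1 as carbon monoxide. C6-C8 rises to a double bond, C8-C3 drops to a single bond, O5-C3 rises to a double bond and C4-O1 rises to a triple bond. The open products are `C[C:3](=[O:5])[C:8](=[C:6]=[O:2])C=O` and `C[C:3](=[O:5])[C:8](=[C:6]=[O:2])C(F)(F)F`. The one change sits directly on C8, a reacting atom and the neighbour of both C3 and C6.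

From the structures one would expect density to flow out of the C4-C6 bond toward the departing carbon and the O2 carbonyl as the ring opens. The forecaster reasoned that a formyl group on C8 would take up that density by conjugation with the forming ketene. The forecaster judged that a trifluoromethyl group would withdraw only inductively and would accept no pi density. It expected the formyl group's conjugation in the reactant to offset part of that help, but it judged the gain in the opening ring to outweigh it. The forecaster concluded that the formyl member would have the lower barrier. It guessed a definite size for the gap as well.

For the energies, barriers are counted from the reactant at its lowest located minimum; unless something else is named they are given in electronic energy, in the gas phase, at ωB97M-V/def2-TZVP//B3LYP-D3(BJ)/def2-SVP. The blind forecast that the formyl member would have the lower barrier holds: the barrier in electronic energy above the reactant at its lowest located minimum at ωB97M-V/def2-TZVP//B3LYP-D3(BJ)/def2-SVP in the gas phase for the formyl member, 25.8 kcal/mol, is lower than that for the trifluoromethyl member, 27.7 kcal/mol. On the size of the difference, the blind forecast of 3.0 kcal/mol for the gap by which the formyl member would lie below the other, both barriers taken in electronic energy above the reactant at its lowest located minimum at ωB97M-V/def2-TZVP//B3LYP-D3(BJ)/def2-SVP in the gas phase, came out 1.1 kcal/mol too large, which counts as a hit. Read from one member to the other, the barrier in electronic energy above the reactant at its lowest located minimum at ωB97M-V/def2-TZVP//B3LYP-D3(BJ)/def2-SVP in the gas phase of the formyl member lies 1.9 kcal/mol below that of the trifluoromethyl member.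

Now take each member's transition state. C4-C6 breaks at C6, the neighbour of C8, and O5-C4 breaks at the ring oxygen. Those two bonds are the ones to ask about, along with the charges on O5, C4 and C6. For the charges, charges are IAO charges and bond orders are Wiberg bond orders in the IAO basis, at B3LYP-D3(BJ)/def2-SVP. Setting one member beside the other, the two members are about the same in the O5-C4 distance, the C4-C6 distance, the charge on O5, the charge on C4 and the charge on C6, all at the transition state. As for the position on the path, the transition state is late in both members. At the end of the step, where carbon monoxide has left, the reaction energy in electronic energy between the separate, relaxed molecules of the two sides at ωB97M-V/def2-TZVP//B3LYP-D3(BJ)/def2-SVP in the gas phase for the trifluoromethyl member, 13.9 kcal/mol, and that for the formyl member, 13.4 kcal/mol, are about the same. For the level that supplied the geometries, the barrier in electronic energy above the reactant at its lowest located minimum at B3LYP-D3(BJ)/def2-SVP in the gas phase for the trifluoromethyl member, 28.3 kcal/mol, is higher than that for the formyl member, 26.6 kcal/mol.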